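`CC(=O)[C@@H:9]1[CH:1]=[CH:2][CH2:7][N:6]=[N:8]1`

The bonds to break are C9-N8 and C7-N6; as drawn, none forms. The reactant `CC(=O)[C@@H:9]1[CH:1]=[CH:2][CH2:7][N:6]=[N:8]1` is a six-membered ring with two nitrogens side by side and an acetyl group on one ring carbon. C9 carries that acetyl group. C9-C1 rises to a double bond, C2-C7 rises to a double bond, and C1-C2 drops to a single bond. N6-N8 ends as the triple bond of `N#N`, and the carbons C9, C1, C2 and C7 end up as the chain of `C=C/C=C\C(C)=O`. At the saddle point between them, the acetyl carbonyl group is s-cis to the developing C9-C1 double bond.

How high is that saddle point above the reactant? And which number is meant by "the barrier" for this loss of nitrogen, when one saddle point carries several?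

I need a convention for these notes before any number: unless something else is named, an energy here is an electronic energy at ωB97M-V/def2-TZVP on geometries from B3LYP-D3(BJ)/def2-SVP in the gas phase, and a barrier is counted from the reactant at its lowest located minimum. Under that convention the calculation gives a barrier of 13.4 kcal/mol in electronic energy above the reactant at its lowest located minimum at ωB97M-V/def2-TZVP//B3LYP-D3(BJ)/def2-SVP in the gas phase.

Now walk through the kinds of energy, one at a time, on the same saddle point and the same reactant. Bringing zero-point energy in, the figure becomes a barrier of 12.2 kcal/mol in electronic energy with zero-point energy above the reactant at its lowest located minimum at ωB97M-V/def2-TZVP//B3LYP-D3(BJ)/def2-SVP in the gas phase. Enthalpy is the next stop, with a barrier of 12.2 kcal/mol in enthalpy above the reactant at its lowest located minimum at ωB97M-V/def2-TZVP//B3LYP-D3(BJ)/def2-SVP in the gas phase. Free energy comes after it, and the harmonic treatment has a barrier of 12.6 kcal/mol in free energy (harmonic, 1 atm) above the reactant at its lowest located minimum at ωB97M-V/def2-TZVP//B3LYP-D3(BJ)/def2-SVP in the gas phase. A different treatment of the low modes gives a barrier of 12.3 kcal/mol in free energy (low modes after Grimme, 1 atm) above the reactant at its lowest located minimum at ωB97M-V/def2-TZVP//B3LYP-D3(BJ)/def2-SVP in the gas phase.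

The standard state of a free energy for dissolved species is the reference concentration at which each species is taken to be present. Moving to that reference, the harmonic free energy stands as a barrier of 12.6 kcal/mol in free energy (harmonic, 1 M) above the reactant at its lowest located minimum at ωB97M-V/def2-TZVP//B3LYP-D3(BJ)/def2-SVP in the gas phase. The low-mode version is a barrier of 12.3 kcal/mol in free energy (low modes after Grimme, 1 M) above the reactant at its lowest located minimum at ωB97M-V/def2-TZVP//B3LYP-D3(BJ)/def2-SVP in the gas phase.

Last, keep the geometries and change only the electronic method. With the saddle point and the minima on both sides kept as optimised at B3LYP-D3(BJ)/def2-SVP, the barrier in electronic energy above the reactant at its lowest located minimum in the gas phase comes to 7.5 kcal/mol at B3LYP-D3(BJ)/def2-SVP, 12.4 kcal/mol at M06-2X/6-31G(d), 12.0 kcal/mol at M06-2X/def2-TZVP, 14.4 kcal/mol at ωB97X-D/def2-SVP and 13.4 kcal/mol at ωB97M-V/def2-TZVP. Each of these can also be set against the level that made the geometries, one shift at a time. In turn, set against B3LYP-D3(BJ)/def2-SVP, M06-2X/6-31G(d)//B3LYP-D3(BJ)/def2-SVP raises the barrier, counted from the reactant at its lowest located minimum, by 5.0 kcal/mol, both in electronic energy in the gas phase. Then, set against B3LYP-D3(BJ)/def2-SVP, M06-2X/def2-TZVP//B3LYP-D3(BJ)/def2-SVP raises the barrier, counted from the reactant at its lowest located minimum, by 4.5 kcal/mol, both in electronic energy in the gas phase. And finally, set against B3LYP-D3(BJ)/def2-SVP, ωB97X-D/def2-SVP//B3LYP-D3(BJ)/def2-SVP raises the barrier, counted from the reactant at its lowest located minimum, by 6.9 kcal/mol, both in electronic energy in the gas phase.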